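`CCOC(=O)[C:6](=[CH2:7])[CH2:9][N+:1](C)(C)[O-:2]>>CCOC(=O)[C:6]([CH2:7][O:2][N:1](C)C)=[CH2:9]`

`CC(C)(C)[C:6](=[CH2:7])[CH2:9][N+:1](C)(C)[O-:2]>>CC(C)(C)[C:6]([CH2:7][O:2][N:1](C)C)=[CH2:9]`

The two reactions shown share their class: either one, taken from left to right as drawn, is a [2,3]-Meisenheimer rearrangement of an allylic amine oxide.

Both reactions have the same reacting frame, and the same bonds change in each. On the left-hand side of the ethoxycarbonyl member and of the tert-butyl member stands an allylic amine oxide. C6 carries a double bond to the methylene carbon C7 and a single bond to the methylene carbon C9, and C9 is bonded to N1. N1 carries two methyl groups and O2, with a formal positive charge on N1 and a formal negative charge on O2. On the right-hand side stands an uncharged molecule in which O2 links C7 to N1. C7-O2 forms and C9-N1 breaks. C6-C9 rises to a double bond, and C7-C6 drops to a single bond. The one group that is changed is the group on C6: an ethoxycarbonyl group, bonded through its carbonyl carbon, in the ethoxycarbonyl member, and a tert-butyl group, bonded through its quaternary carbon, in the tert-butyl member. On both sides this group stands on C6 itself, an atom whose bonds to C7 and C9 change. C7-O2 and C9-N1 each lie one atom away from C6, at C7 and at C9.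

For both members the reaction energy is taken between the reactant and the product, each at its lowest located minimum, right-hand side less left-hand side; the same structures, those optimised in the gas phase, are used in both media; reaction energies are ranked with their signs, the more negative being the lower, and not ranked at 1.0 kcal/mol or less apart; the four reaction energies are electronic energies, computed at B3LYP-D3(BJ)/def2-SVP.

In the gas phase the reaction energy of the ethoxycarbonyl member is -13.6 kcal/mol and that of the tert-butyl member -14.8 kcal/mol: the tert-butyl member is lower in reaction energy by 1.2 kcal/mol.

The ethoxycarbonyl member has a reaction energy of -10.6 kcal/mol in a conductor-like polarizable continuum model of toluene, the tert-butyl member one of -11.5 kcal/mol: too close to call, the difference being 0.9 kcal/mol.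

The difference, the tert-butyl member's reaction energy less the ethoxycarbonyl member's, is what a formal exchange would cost or give: the tert-butyl member's reaction forwards together with the ethoxycarbonyl member's backwards.

As the medium changes, the ethoxycarbonyl member's reaction energy shifts by +3.0 kcal/mol, the tert-butyl member's by +3.3 kcal/mol; with its sign, the difference is -1.2 kcal/mol before and -0.9 kcal/mol after the change, 0.3 kcal/mol apart.

The count for this class covers 40 pairs built from 31 reactions: one reaction energy shifts by 4.0 kcal/mol and a pair's difference by 0.4 kcal/mol (median sizes); in eight pairs out of ten the difference changes by 0.6 kcal/mol at most; of 22 pairs with a lower member in the gas phase, that member is still the lower in the conductor-like model of toluene in 20, the other one in none, and the call is too close in 2; this pair is part of that count.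

Looking ahead to the next pair of this class, take the difference as it stands in the gas phase and use that value in the conductor-like model of toluene: eight pairs out of ten stay within 0.6 kcal/mol; the lower member stays the lower in 20 of 22 pairs that can be ranked; one reaction energy alone shifts by 4.0 kcal/mol in the median, at least double the 0.4 kcal/mol of a difference; the counts compare one setting with the other and give no verdict on the continuum model.

The rule, applied to this pair, misses by 0.3 kcal/mol, within the 0.6 kcal/mol allowed; the tert-butyl member lies lower in the gas phase, while in the conductor-like model of toluene no lower member can be named.

How often such an estimate holds was counted on some computed cases of the class; for further cases it may hold less often.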